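`COc1ccc([C:2]2=[CH:6][C:5](=O)[C@H:7]2C#N)cc1`

A cyano group and one hydrogen sit on C7 of the four-membered ring in `COc1ccc([C:2]2=[CH:6][C:5](=O)[C@H:7]2C#N)cc1>>COc1ccc(/[C:2]([CH:6]=[C:5]=O)=[CH:7]/C#N)cc1`, and a para-methoxyphenyl group sits on C2, the ring neighbour of C7. The step drawn here, read from left to right, is an electrocyclic ring opening of a cyclobutenone to a vinylketene. The ring of the reactant is made up of C2, C6, C5 and C7, in that order around the ring. C5 is the carbonyl carbon, bonded to its oxygen and, within the ring, to both C6 and C7. C6 bears one hydrogen and is joined to C2 by the double bond of the ring. C7 is the one saturated carbon of the ring, and the drawing gives it a defined configuration. C5-C7 breaks, and the ring opens. C5-C6 rises to a double bond, and C5 now bears two double bonds, one to oxygen and one to C6, as the central carbon of a ketene. C2-C7 rises to a double bond, and this new alkene is drawn with the aryl group on C2 trans to the cyano group on C7. C6-C2 drops to a single bond, and C2 now bears the ketene arm through C6, cis to the cyano group across the new alkene. On geometries from B3LYP-D3(BJ)/def2-SVP throughout: electronic energies in the gas phase, with barriers from the minimum at the reactant end of the path. This step's barrier is 21.0 kcal/mol at B3LYP-D3(BJ)/def2-SVP and 19.1 kcal/mol at B3LYP-D3(BJ)/def2-TZVP: it moves by -1.9 kcal/mol. The class's own record, 96 steps computed alike: a median move of -1.4 kcal/mol, eight of ten from -1.9 kcal/mol to -1.1 kcal/mol: this step lies at the lower edge of that span. For a next step computed alike expect the barrier at B3LYP-D3(BJ)/def2-TZVP within 0.5 kcal/mol of its barrier at B3LYP-D3(BJ)/def2-SVP plus the class's median: eight of ten or more of the counted steps lay inside. Two distances for this step: 1.9 kcal/mol between its barriers at B3LYP-D3(BJ)/def2-SVP and at B3LYP-D3(BJ)/def2-TZVP as they stand, 0.5 kcal/mol once the median is added (19.6 kcal/mol): the latter is within the allowance. This step is itself among the 96 steps counted.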